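`[H]/N=[C:7](/N)[N+:9](=C)/[C:5]([O-])=[CH:4]/C`

A: Take the ring of atoms in which the bonds change: C4, C5, N9 and C7, the four reacting atoms at the saddle point.
B: Show me the reactant, so I can place them.
A: It is `[H]/N=[C:7](/N)[N+:9](=C)/[C:5]([O-])=[CH:4]/C`. N9 carries the formal positive charge and holds three carbon neighbours: a methylene end by a double bond, the amidine carbon C7, and C5. C5 bears the negatively charged oxygen and is drawn with a double bond to C4, which carries a methyl group.
B: And the product?
A: `[H]/N=[C:7](/N)[CH:4](C)[C:5](=O)[N:9]=C`. The amidine group has left nitrogen and now stands on carbon. C4-C7 forms and C7-N9 breaks. C4-C5 drops to a single bond, the oxygen on C5 becomes a carbonyl oxygen, and both formal charges are gone.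
B: So C7 migrates from N9 across C5 to C4, all in the same step. Where do the geometries come from?
A: The saddle point and the minima on both sides of it were optimised at B3LYP-D3(BJ)/def2-SVP. The other levels are single points on those structures.
B: Then two things are open. How high is the barrier for this migration, and how much does the number move when the level changes?
A: Let me fix the convention, then take the movements, then the heights: what follows is electronic energy at B3LYP-D3(BJ)/def2-SVP in the gas phase wherever nothing else is named, with each barrier counted from the minimum at the reactant end of the path.
B: Begin with the change that keeps the basis set and only removes the dispersion correction.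
A: On that point, at B3LYP-D3(BJ)/def2-SVP, in electronic energy, the D3(BJ) dispersion term moves the barrier, counted from the minimum at the reactant end of the path, by 0.5 kcal/mol, which counts as about the same.
B: Next, the two levels with the triple-zeta basis set. What does each do?
A: For one of them, going from B3LYP-D3(BJ)/def2-SVP to M06-2X/def2-TZVP//B3LYP-D3(BJ)/def2-SVP, in electronic energy in the gas phase, raises the barrier, counted from the minimum at the reactant end of the path, by 4.7 kcal/mol.
B: And the other?
A: There, going from B3LYP-D3(BJ)/def2-SVP to ωB97M-V/def2-TZVP//B3LYP-D3(BJ)/def2-SVP, in electronic energy in the gas phase, raises the barrier, counted from the minimum at the reactant end of the path, by 3.6 kcal/mol.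
B: Now the barriers themselves, in that same order of levels, with the geometry's own level as the start.
A: For the amidine migration, the barrier in electronic energy above the minimum at the reactant end of the path in the gas phase, always with the saddle point and the minima on both sides as optimised at B3LYP-D3(BJ)/def2-SVP, comes to 34.5 kcal/mol at B3LYP-D3(BJ)/def2-SVP, 35.1 kcal/mol at B3LYP/def2-SVP, 39.2 kcal/mol at M06-2X/def2-TZVP and 38.1 kcal/mol at ωB97M-V/def2-TZVP.
B: That leaves the other end of the path. The product has traded two formal charges for a carbonyl group and a new carbon-carbon bond. What does the step come to in energy from minimum to minimum?
A: With the geometry's own level, the calculation finds a reaction energy in electronic energy between the minima at the two ends of the path at B3LYP-D3(BJ)/def2-SVP in the gas phase that comes to -31.1 kcal/mol.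
B: And when the dispersion term is left out?
A: The same pair of minima then has a reaction energy in electronic energy between the minima at the two ends of the path at B3LYP/def2-SVP//B3LYP-D3(BJ)/def2-SVP in the gas phase that comes to -30.4 kcal/mol.
B: Then the two remaining levels.
A: One of them yields a reaction energy in electronic energy between the minima at the two ends of the path at M06-2X/def2-TZVP//B3LYP-D3(BJ)/def2-SVP in the gas phase that comes to -33.8 kcal/mol.
B: And the last?
A: The last single points return a reaction energy in electronic energy between the minima at the two ends of the path at ωB97M-V/def2-TZVP//B3LYP-D3(BJ)/def2-SVP in the gas phase that comes to -36.8 kcal/mol.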